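`COC/[CH:6]=[S+:1]/[O-:4].COC(=O)C[C:8]#[CH:2]`

Exam question: when one group in a ring-forming addition is varied across four members, how high is each barrier, and which other quantity changes from member to member along with it?

The one position that varies is the group on C6, and four groups are tried there: methoxymethyl in `COC/[CH:6]=[S+:1]/[O-:4]`, cyclopropyl in `[O-:4]/[S+:1]=[CH:6]/C1CC1`, methyl in `C/[CH:6]=[S+:1]/[O-:4]` and cyanomethyl in `N#CC/[CH:6]=[S+:1]/[O-:4]`. Each of these molecules has C6 doubly bonded to S1, with a plus sign drawn on S1 and a minus sign on O4, and C6 carries one hydrogen beside the varied group. The partner in every member is the terminal alkyne `[CH:2]#[C:8]CC(=O)OC`. Its C2 carries one hydrogen, and its C8 carries a methylene that bears the methyl ester group.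

The methoxymethyl member stands for all four as drawn: `COC/[CH:6]=[S+:1]/[O-:4].COC(=O)C[C:8]#[CH:2]>>COC[C@H:6]1[S:1][O:4][C:8](CC(=O)OC)=[CH:2]1`. Two bonds form in every member, C6-C2 and O4-C8. The reacting atoms C6, S1, O4, C8 and C2 form a ring of five atoms at the transition state. C6-S1 drops to a single bond. C2-C8, drawn triple in the alkyne, stands as the double bond of the drawn product. In that product, C8 is bonded to O4, to C2 and to the methylene of the ester side, and C2 is bonded to C6.

What differs sits directly on a reacting atom: the varied group hangs on C6, one end of C6-C2, and it stays outside the new ring. In all four members the atom bound to C6 is a carbon. As drawn, the members fall into two pairs. Methyl and cyclopropyl hold carbon and hydrogen alone, and cyclopropyl places a ring of three atoms directly on C6. Methoxymethyl and cyanomethyl share a methylene on C6, and that methylene carries the methoxy group in the one and the cyano group in the other.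

How high are the barriers, and do the two pairs stay apart in them? For the numbers that come next, energies are given in electronic energy at ωB97M-V/def2-TZVP//B3LYP-D3(BJ)/def2-SVP in the gas phase and a barrier is counted from the separated molecules, unless something else is named. The calculation places the four groups in rising order of the barrier in electronic energy above the separated molecules at ωB97M-V/def2-TZVP//B3LYP-D3(BJ)/def2-SVP in the gas phase: the cyanomethyl member, 17.3 kcal/mol; the methoxymethyl member, 18.7 kcal/mol, and the cyclopropyl member, 18.9 kcal/mol, and the methyl member, 19.0 kcal/mol, about the same. The four barriers span a range of 1.7 kcal/mol between the lowest and the highest value of the barrier in electronic energy above the separated molecules at ωB97M-V/def2-TZVP//B3LYP-D3(BJ)/def2-SVP in the gas phase in the series.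

Does the reaction energy change along with the barrier? In rising order of the reaction energy in electronic energy between the separate, relaxed molecules of the two sides at ωB97M-V/def2-TZVP//B3LYP-D3(BJ)/def2-SVP in the gas phase: the cyanomethyl member, -58.9 kcal/mol; the methoxymethyl member, -55.3 kcal/mol, and the cyclopropyl member, -54.8 kcal/mol, and the methyl member, -54.6 kcal/mol, about the same.

The next questions concern the transition state itself. From here on, by bond order is meant the Wiberg bond order in the IAO basis, by charge the IAO charge, at B3LYP-D3(BJ)/def2-SVP. Where on the path does the saddle point lie? The transition state is early in all four members. How far have the two new bonds come there? C6-C2 stands at 38% of its change in bond order at the transition state of the methoxymethyl member, and O4-C8 stands at 23% of its change in bond order. Of these two, C6-C2 is further along than O4-C8 at the transition state of the methoxymethyl member. With the ring of three atoms on C6, C6-C2 stands at 37% of its change in bond order at the transition state of the cyclopropyl member, and O4-C8 stands at 24% of its change in bond order. With the methyl group in place, C6-C2 stands at 39% of its change in bond order at the transition state of the methyl member, and O4-C8 stands at 23% of its change in bond order. With the cyano group on the methylene, C6-C2 stands at 38% of its change in bond order at the transition state of the cyanomethyl member, and O4-C8 stands at 23% of its change in bond order.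

What does the forming bond measure at the saddle point? The optimised structures show a C6-C2 distance of 2.12 Å at the transition state of the methoxymethyl member and a C6-C2 distance of 2.15 Å at the transition state of the cyclopropyl member. Beside these stand a C6-C2 distance of 2.12 Å at the transition state of the methyl member and a C6-C2 distance of 2.15 Å at the transition state of the cyanomethyl member.

One quantity remains, the charge on C6, the atom that carries the varied group. For the pair with a methylene on C6, the calculation finds a charge of -0.28 e on C6 at the transition state of the methoxymethyl member and a charge of -0.27 e on C6 at the transition state of the cyanomethyl member. The pair of carbon and hydrogen groups has a charge of -0.26 e on C6 at the transition state of the cyclopropyl member and a charge of -0.25 e on C6 at the transition state of the methyl member.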